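Bonds to account for in `N#C[C@@H:7]1[C:2](=O)[CH:9]=[C:3]1OC(F)(F)F>>N#C/[CH:7]=[C:3](/OC(F)(F)F)[CH:9]=[C:2]=O`: C2-C7 breaks, C2-C9 rises to a double bond, C3-C7 rises to a double bond, and C9-C3 drops to a single bond. So one bond is broken and three stay in place with a new order. No pair of atoms that is unbonded on the left gets joined on the right, and both sides hold the same atoms. The step drawn here, read from left to right, is an electrocyclic ring opening of a cyclobutenone to a vinylketene.

Left side, walked atom by atom: C7, C2, C9, C3, then back to C7, a four-membered ring made only of carbon. C2 is the carbonyl carbon, and C9-C3 is the double bond of the ring. C7 is the one ring atom with four neighbours: C2, C3, one hydrogen and the carbon of a cyano group. It is drawn as a stereocentre.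

Right side: the ring is gone and the same four carbons form an open chain, C7 to C3 to C9 to C2, with the oxygen still on C2. C7 is now a doubly bonded carbon with its hydrogen and cyano group. C2 has exactly two neighbours, C9 and the oxygen, with a double bond to each, so the ketene end of the chain sits there.

Note to self, on what sits where. The bond that breaks joins the carbonyl carbon C2 to the cyano-bearing carbon C7, so each of its two ends carries an unsaturated group: the carbonyl oxygen on C2, the cyano group on C7. C3 carries a trifluoromethoxy group, attached through its oxygen, and C3 is bonded to C7 and C9 on both sides of the arrow. So that group stands right next to one end of the breaking bond, one atom away from C7 and two from C2 along the chain. C9 carries just its hydrogen, on both sides.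

Arrow bookkeeping, for the record: the pair of C2-C7 moves into C3-C7, and the second pair of C9-C3 moves into C2-C9. That is two electron pairs shifted, and the cyano group, the trifluoromethoxy group and the carbonyl oxygen are carried along on their atoms.

How far a bond has come means the share that it has made of its change in Wiberg bond order between the path's two ends; energies are electronic, at B3LYP-D3(BJ)/def2-SVP, in the gas phase, counted from the minimum at the reactant end of the path. This step's barrier is 18.2 kcal/mol and its reaction energy -8.0 kcal/mol. The saddle point in numbers: C2-C7 2.16 Å (bond order 0.37). 60%: so far the breaking bond has come at the saddle point; over 632 steps of the class, computed alike, the median is 59%, and the middle eight tenths run from 56% to 63%: this step lies inside that span. Of these steps the half with a reaction energy of -1.5 kcal/mol or under has its saddle points at a median of 58%, the other half at 60%: in this class the bonds have come less far at the saddle points of the steps with the lower reaction energies; this step is of the half with the lower reaction energies. Three classes, computed alike and ordered by their median reaction energies, each with that median and, behind it, the median of how far the bonds have come at its saddle points: a 1,3-dipolar cycloaddition of a nitrile imine to an alkene, 273 steps: -56.0 kcal/mol, 23%; a 1,3-dipolar cycloaddition of a sulfine (a thiocarbonyl oxide) to an alkene, 299 steps: -30.6 kcal/mol, 37%; this step's class, 632 steps: -1.5 kcal/mol, 59%. Within 4 points of the median of this step's class: there lie eight of ten or more of its steps, and so much a next step of the class has to allow for; less far the lower that next step's reaction energy. At the more reliable ωB97M-V/def2-TZVP the median reaction energy for the 1,3-dipolar cycloaddition of a sulfine to an alkene would be about -27 kcal/mol in place of -30.6 kcal/mol.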